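`c1cc(-c2ccoc2)[n:6][c:7]([N:9]=[N+:1]=[N-:3])c1>>c1cc(-c2ccoc2)[n:6]2[n:3][n:1][n:9][c:7]2c1`

`COc1ccc[c:7]([N:9]=[N+:1]=[N-:3])[n:6]1>>COc1ccc[c:7]2[n:9][n:1][n:3][n:6]12`

The pair shown is made of two reactions of a single class: each time, from left to right as drawn, an azide-tetrazole ring closure.

Same in the 3-furyl member and the methoxy member: a pyridine ring with an azide chain on C7, the ring carbon bonded to ring nitrogen N6, and the chain runs N9, N1, N3 starting from C7. That azidopyridine, with one further group on its ring, is the whole left-hand side of each reaction. In the chain, N1 carries a formal plus charge and N3 a formal minus charge. The right-hand side of each reaction is one neutral fused bicycle: a five-membered ring of four nitrogens and one carbon shares an edge with the six-membered ring. The new bond is N6-N3, and it closes that ring through N6, N3, N1, N9 and C7. No drawn bond breaks; what is gone on the right-hand side is the pair of formal charges. The changed group is a furan ring in the 3-furyl member, bonded through a carbon that is not adjacent to its oxygen, and a methoxy group in the methoxy member, bonded through its oxygen. On both sides of both reactions it stands on the other ring carbon bonded to N6. That places it next to N6, on an atom with no bond change of its own.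

The four reaction energies are electronic energies, computed at B3LYP-D3(BJ)/def2-SVP; either member's reaction energy is a difference between the reactant and the product, each at its lowest located minimum: right-hand side less left-hand side; the structures of reactants and products were optimised once, in the gas phase, and both media use them; lower means more negative or less positive, and a lower member is named only where the two differ by more than 1.0 kcal/mol.

In the gas phase the reaction energy of the 3-furyl member is 0.0 kcal/mol and that of the methoxy member 9.6 kcal/mol; the 3-furyl member's reaction energy is the lower of the two, by 9.6 kcal/mol.

Taken in a conductor-like polarizable continuum model of toluene, the reaction energy is -2.3 kcal/mol in the 3-furyl member's case and 5.2 kcal/mol in the methoxy member's, so that the 3-furyl member lies 7.5 kcal/mol lower.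

Subtracting the 3-furyl member's reaction energy from the methoxy member's gives the energy of a formal exchange: the methoxy member's reaction forwards, the 3-furyl member's backwards.

The shifts from the gas phase to the conductor-like model of toluene are -2.3 kcal/mol (the 3-furyl member) and -4.4 kcal/mol (the methoxy member); the difference reads +9.6 kcal/mol in the gas phase and +7.5 kcal/mol in the conductor-like model of toluene and so changes by 2.1 kcal/mol.

From 187 reactions of this class 228 pairs were formed and counted: the median sizes are 3.1 kcal/mol for the shift of a reaction energy and 0.2 kcal/mol for the change of a difference; in eight pairs out of ten the change stays at 0.4 kcal/mol or less; a lower member can be named in the gas phase in 61 pairs: in the conductor-like model of toluene the same member is lower in 51, the other in none, and the call is too close in 10; the pairs counted for the class include this pair.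

If a pair is a new one of this class, no correction is applied: the difference in the gas phase is taken over in the conductor-like model of toluene, and eight times out of ten that misses by 0.4 kcal/mol or less; the ranking is kept in 51 of 61 ranked pairs; single reaction energies are shifted at least twice as much, 3.1 kcal/mol against 0.2 kcal/mol in the median; the counts compare one setting with the other and give no verdict on the continuum model.

In this pair the difference changes by 2.1 kcal/mol, outside the rule's 0.4 kcal/mol; the 3-furyl member stays the lower member, in the gas phase and in the conductor-like model of toluene.

How often such an estimate holds was counted on some computed cases of the class; for further cases it may hold less often.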